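The reaction as drawn is `c12c(nn(CCN3CCC(N(C)C)CC3)c1ncnc2N)-c1ccc(c([c:2]1)N(C(OC(C)(C)C)=O)C[CH:8]=[CH2:1])OC>>C1CC(N(C)C)CCN1CCn1c2ncnc(c2c(n1)-c1[c:2]2c(c(OC)cc1)N(C[CH:8][CH2:1]2)C(=O)OC(C)(C)C)N`.

What sits around the reacting atoms? C2 is a ring carbon with an open valence, and it carries no substituent. One ring neighbour of C2 bears the fused bicyclic ring system with its amino group. The other ring neighbour bears a nitrogen, and that nitrogen carries both a tert-butyl carbamate group and the allyl group. A methoxy group stands on the next ring carbon beyond the nitrogen-bearing one. In the allyl group, a methylene links the nitrogen to C8, and C8 is double-bonded to the terminal carbon C1.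

Which bonds must change? C2 and C1 belong to one molecule, so a ring closes when C1-C2 forms. C1-C8 drops to a single bond. In the product, C8 carries the open valence, and no bond breaks in the drawing.

The change drawn is an attack of an aryl radical on an allyl group that makes a six-membered ring.

How far apart are C1 and C2 in the transition state, and how long is C1-C8 there? The computation finds a C1-C2 length of 2.36 Å in the transition state and a C1-C8 distance of 1.34 Å in the transition state.

What do the same bonds look like on either side? The alkene bond has a C1-C8 length of 1.33 Å in the path's first minimum, and it has C1-C8 at 1.49 Å at the product end. The new ring bond has a C1-C2 distance of 1.51 Å at the product end of the path.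

How high is the barrier, and where does the step finish? For the energies, values are gas-phase free energy (298 K and 1 atm, low modes treated after Grimme), measured from the starting minimum.

A neural network potential named OrbMol v2 gave both geometries and energies.

This step has a 4.6 kcal/mol barrier. The path started from a single starting conformer.

Its balance is a -38.0 kcal/mol reaction energy, between the minima at either end. The potential approximates ωB97M-V/def2-TZVPD.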